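`N#CC[C:6](=[O:7])[CH:2]=[C:10]=[O:8].FC(F)(F)[CH:4]=[O:5]`

On seeing the structures, the forecaster thought of a cycloaddition in which one molecule lends four atoms and the other lends two. The four atoms are O7, C6, C2 and C10; the two are C4 and O5. As drawn, O7-C4 forms and C10-O5 forms, and the product holds a six-membered ring with two oxygen atoms in it.

The forecaster reasoned that C10 would be the site keenest for electrons and that a lone pair on O5 would reach it readily. It therefore expected C10-O5 to be the tighter contact at the saddle point. The forecaster thought that the trifluoromethyl group should leave C4 hungry for electrons, so that O7 would be helped toward it. Yet the forecaster judged O7 to be a weak nucleophile, and it expected O7-C4 to stay the longer of the two contacts. As to the height of the climb, the forecaster argued that the cumulated partner should be rich in energy and strongly polarised, and that the fluorinated aldehyde should push the barrier down. The forecaster reasoned that much energy would be released, and it expected the saddle point to come early for that reason, with both contacts still long.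

What has to be known before any of this can be weighed? To begin with, who is who: partner A is `N#CC[C:6](=[O:7])[CH:2]=[C:10]=[O:8]`, which bears C2, C6, O7, O8 and C10, and partner B is `[O:5]=[CH:4]C(F)(F)F`, which bears C4 and O5. Then, whether anything stands between the two sides of the equation. In the calculation, the path runs in one stage.

How long are the two contacts at the top of that path? The optimised saddle point has an O7-C4 distance of 1.99 Å at the transition state, against an O7-C4 distance of 1.42 Å at the product end of the path. On this distance, the blind forecast of 2.20 Å for O7-C4 at the transition state came out 0.21 Å too long. The other contact comes out as a C10-O5 distance of 2.08 Å, and the ring, once closed, shows a C10-O5 distance of 1.40 Å at the product end of the path. The blind forecast of 1.90 Å for C10-O5 at the transition state came out 0.18 Å too short. Set side by side, O7-C4 at the transition state, 1.99 Å, is shorter than C10-O5, 2.08 Å.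

A distance alone says nothing on how much bonding there is. For that a convention is needed: the charges are IAO charges and the bond orders are of Wiberg's kind, in the IAO basis, at B3LYP-D3(BJ)/def2-SVP. By that count, O7-C4 has covered 28% of the way to its product bond order at the transition state, and C10-O5 has covered 21% of the way to its product bond order. The bonds of the old framework can be asked the same question. Within partner A the computed structure carries a bond order of 1.55 for O7-C6, a bond order of 1.29 for C6-C2 and a bond order of 1.39 for C2-C10. Within partner B it carries a bond order of 1.65 for C4-O5. For the pair of new bonds, on average the two forming bonds stand at 25% of their change in bond order. Where on the path does the saddle point lie, then? The blind forecast that the transition state would be early holds: the saddle point is early.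

How much charge passes between the molecules at that point? The count over the fragments says that partner A has given up 0.06 e of charge at the transition state. Which frontier orbitals lie closest to each other? Here the gap from the HOMO of partner B to the LUMO of partner A at B3LYP-D3(BJ)/def2-SVP, 6.2 eV, is larger than the gap from the HOMO of partner A to the LUMO of partner B at B3LYP-D3(BJ)/def2-SVP, 5.5 eV.

Only now does the energy come into question, and it too needs its convention: the level is ωB97X-D/def2-TZVP//B3LYP-D3(BJ)/def2-SVP in the gas phase and the energies are given in electronic energy, unless something else is named; a barrier is counted from the separated molecules. What does it cost to bend each molecule into the shape that it has at the saddle point? The answer is that the electronic distortion energy of partner A at B3LYP-D3(BJ)/def2-SVP in the gas phase, 11.3 kcal/mol, is larger than that of partner B, 5.4 kcal/mol. Against these costs stands an electronic interaction energy of -21.0 kcal/mol between the two distorted partners at the transition state at B3LYP-D3(BJ)/def2-SVP in the gas phase. At the level of the geometry itself the result is a barrier of -4.4 kcal/mol in electronic energy above the separated molecules at B3LYP-D3(BJ)/def2-SVP in the gas phase. How much is released over the whole step? The two sides are separated by a reaction energy of -27.7 kcal/mol in electronic energy between the separate, relaxed molecules of the two sides at ωB97X-D/def2-TZVP//B3LYP-D3(BJ)/def2-SVP in the gas phase. What remains is the height of the saddle point with the larger basis set, for which the calculation finds a barrier of 5.1 kcal/mol in electronic energy above the separated molecules at ωB97X-D/def2-TZVP//B3LYP-D3(BJ)/def2-SVP in the gas phase. On that height, the blind forecast of 10.0 kcal/mol for the barrier in electronic energy above the separated molecules at ωB97X-D/def2-TZVP//B3LYP-D3(BJ)/def2-SVP in the gas phase came out 4.9 kcal/mol too high.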